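`[RhH:3]<-1(<-[CH2:4]=[CH:1]1[C@H]([C@@H]1C(C(O)=O)=C(CO1)/C=C/CCC)O)(<-[C-]#[O+])(<-[P](C(C)C)(C(C)C)C(C)C)<-[C-]#[O+]`

Same on both sides: the five-membered oxygen ring with its carboxylic acid and its pentenyl chain, plus the carbinol carbon that ties the ring to C1. Here is the step: `[RhH:3]<-1(<-[CH2:4]=[CH:1]1[C@H]([C@@H]1C(C(O)=O)=C(CO1)/C=C/CCC)O)(<-[C-]#[O+])(<-[P](C(C)C)(C(C)C)C(C)C)<-[C-]#[O+]>>[Rh:3](<-[C-]#[O+])(<-[C-]#[O+])([C@H:1]([C@H]([C@H]1OCC(/C=C/CCC)=C1C(=O)O)O)[CH3:4])<-[P](C(C)C)(C(C)C)C(C)C`

The step is a hydride shift from rhodium to the end carbon of a bound alkene. In the drawing C4-H3 forms while Rh3-H3 and Rh3-C4 break. On the far side C1 hangs on Rh3 as an alkyl carbon, and C4 has become a methyl group. A neural network potential named OrbMol v2 produced the energies and coordinates. Rh3 holds H3 and the alkene through C1 and C4. In the starting complex Rh3 holds triisopropylphosphine and two carbon monoxide ligands. The alkene starts turned across the bond from Rh3 to H3 and must line up on the way.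

The forecast came blind, from the kind of step, the drawing and a short note on the start, with no number in hand. The forecaster read the start as a saturated rhodium hydride and the end as an unsaturated alkyl, and reckoned that the step gave up the alkene's hold on the metal and the metal-hydrogen bond for only a carbon-hydrogen bond and a metal-alkyl bond, with perhaps a little relief from a nearby carbon-hydrogen contact or the neighbouring hydroxyl oxygen. The forecaster judged that the carbon monoxide ligands, as strong acceptors, made the hydride less electron-rich and also favoured the lower-coordinate product, while the bulky phosphine welcomed a looser metal centre yet resisted a secondary alkyl. Congestion at C1, with its carbinol branch, looked like a real cost next to the linear route. The barrier, in this thinking, combined a cheap but not free turn of the alkene, which lost some back-donation, with an easy migration to the unhindered C4, and the forecaster settled on a moderate value. The step looked mildly uphill, as congestion and unsaturation outweighed the bond gain and the hydroxyl gave only partial relief. That pointed to a saddle point near the middle of the transfer, with H3 still near Rh3 and still some way from C4, which the forecaster thought normal for hydride migrations of this kind.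

Now the calculation. OrbMol v2 imitates ωB97M-V/def2-TZVPD, and a small network taught at this level on like steps corrected the electronic energies. Electronic energies hold no zero-point energy, and a hydrogen moves in this step. Counting starts at the starting form, in gas-phase electronic energy. The step comes out with a 12.5 kcal/mol barrier. A single initial conformer stands behind the barrier. The guess for the barrier, 12.0 kcal/mol, lay 0.5 kcal/mol too low. Then the far side. Counted from the start, the final form is 6.6 kcal/mol lower, which leaves a return barrier of 19.1 kcal/mol. The guess for end minus start, 4.0 kcal/mol, turned out 10.6 kcal/mol too high.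

On to the atoms, starting at the metal. In the starting form Rh3-H3 is 1.56 Å, at the top of the barrier 1.63 Å. For Rh3-H3 in the transition structure the forecast stood at 1.64 Å, 0.01 Å too long. Then the carbon end. C4-H3 is 1.57 Å at the top of the barrier and 1.09 Å in the final form. For C4-H3 in the transition state the forecast came to 1.70 Å, 0.13 Å too long. Rh3-C4 is 2.27 Å at the top of the barrier, and Rh3-C1 is 2.17 Å at the top of the barrier. C1-C4 goes from 1.39 Å through 1.42 Å at the top of the barrier to 1.53 Å. The angle C1-Rh3-H3 is 76° at the top of the barrier, and at the top of the barrier the angle Rh3-H3-C4 comes to 91°. One caveat for these notes. Forms with the ligands rearranged were not computed.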